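The forecaster thought first of a thermal ring closure of a conjugated chain. The open reactant `[H]/[N:7]=[N:4]/[CH:1]=[O:3]` carries a nitrogen-nitrogen double bond joined through N4 and C1 to a carbon-oxygen double bond, and the product `[cH:1]1[n:4][nH:7][o:3]1` is a ring of four atoms, one oxygen, two nitrogens and one carbon. The only bond that is new in the drawing joins the two ends of the chain, N7 and O3.

The forecaster reasoned that the two termini would have to twist so that their orbital lobes could overlap. The forecaster judged the small ring to be costly, and it reasoned that a single bond between nitrogen and oxygen should be weak. The lone pairs on O3, N7 and N4 were expected to be pushed close to one another in the ring. The open chain was expected to profit from its conjugation and its carbonyl group. The forecaster concluded that the closure should cost energy, and it reasoned that the transition state should therefore be late. For the new bond the forecaster assumed a usual single-bond length in the ring, and it expected the transition state to show that bond stretched beyond this value. The forecaster argued that the barrier should exceed the cost of the reaction itself plus the cost of twisting the chain.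

The geometry comes before the energies. The optimised saddle point, in which the reacting atoms form a ring of four atoms, has N7-O3 measuring 1.90 Å at the transition state. The forecast of 1.90 Å for N7-O3 came out exactly right, which counts as a hit. In the closed ring the same contact appears as N7-O3 measuring 1.47 Å at the product end of the path.

The next question is how far the electrons have moved at the saddle point. One convention is needed here: by bond order is meant the Wiberg bond order in the IAO basis, by charge the IAO charge, at B3LYP-D3(BJ)/def2-SVP. The calculation finds an N7-O3 bond order of 0.60 at the transition state, and N7-O3 has made 62% of its change in bond order. The other three bonds of the ring show an N4-N7 bond order of 1.36, a C1-N4 bond order of 1.53 and a C1-O3 bond order of 1.34. As to the course of the closure, the path runs in one stage. On the place of the saddle point along that path, the blind forecast that the transition state would be late holds: this is a late transition state.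

What remains is the height of the path. For the energies a convention applies: unless something else is named, an energy here is an electronic energy at ωB97M-V/def2-TZVP on geometries from B3LYP-D3(BJ)/def2-SVP in the gas phase, and a barrier is counted from the minimum at the reactant end of the path. The ring lies above the chain, with a reaction energy of 35.7 kcal/mol in electronic energy between the minima at the two ends of the path at ωB97M-V/def2-TZVP//B3LYP-D3(BJ)/def2-SVP in the gas phase. Two other functionals on the same geometries give a 56.1 kcal/mol barrier in electronic energy above the minimum at the reactant end of the path at B3LYP-D3(BJ)/def2-SVP in the gas phase and a 61.1 kcal/mol barrier in electronic energy above the minimum at the reactant end of the path at M06-2X/def2-TZVP//B3LYP-D3(BJ)/def2-SVP in the gas phase. The reference value for the climb is a 57.8 kcal/mol barrier in electronic energy above the minimum at the reactant end of the path at ωB97M-V/def2-TZVP//B3LYP-D3(BJ)/def2-SVP in the gas phase. Against this number, the blind forecast of 49.0 kcal/mol for the barrier in electronic energy above the minimum at the reactant end of the path at ωB97M-V/def2-TZVP//B3LYP-D3(BJ)/def2-SVP in the gas phase came out 8.8 kcal/mol too low.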